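Notes to self, one change in one step. What stays the same in both reactions: the alkene partner `C=CCC#N` and the bonds that get made. Drawn for the hydrogen case, the step is `[CH:4]#[N+:6][CH2-:7].N#CC[CH:1]=[CH2:2]>>N#CC[C@@H:1]1[CH2:7][N:6]=[CH:4][CH2:2]1`. The methylene end of the alkene, C2, bonds to C4, and C1, which carries the arm ending in the cyano group, bonds to C7. Two bonds form, C4-C2 and C7-C1, C2-C1 drops to a single bond, and C4-N6 drops from a triple to a double bond. The product `N#CC[C@H:1]1[CH2:2][CH:4]=[N:6][CH2:7]1` has a five-membered ring made of C1, C2, C4, N6 and C7.

What changes: the group on C4. It is hydrogen in `[CH:4]#[N+:6][CH2-:7]` and ethyl in `[CH2-:7][N+:6]#[C:4]CC`. C4 is an atom that gains a bond in this step, and the group sits directly on it.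

Open questions. What does the swap do to the barrier? Do the two new bonds still keep pace with each other? Does the charge on C4 change with the group, and what about C7? Where does each reaction end up?

Barrier first. What follows is electronic energy at ωB97M-V/def2-TZVP on geometries from B3LYP-D3(BJ)/def2-SVP in the gas phase, with each barrier counted from the separated molecules, wherever nothing else is named. On this pair, going from the hydrogen member to the ethyl member lowers the barrier in electronic energy above the separated molecules at ωB97M-V/def2-TZVP//B3LYP-D3(BJ)/def2-SVP in the gas phase by 2.4 kcal/mol, from 5.9 kcal/mol to 3.5 kcal/mol.

Now the two transition states, side by side. Charges are IAO charges and bond orders are Wiberg bond orders in the IAO basis, at B3LYP-D3(BJ)/def2-SVP. Start with C4-C2, the bond on the carbon holding the group, and then take C7-C1. How do these two bonds compare within each member? C4-C2 and C7-C1 are about equally far along at the transition state of the hydrogen member, and C4-C2 and C7-C1 are about equally far along at the transition state of the ethyl member. Across the pair, the two members are about the same in the share of its change in bond order that C4-C2 has made, the share of its change in bond order that C7-C1 has made, the charge on C2 and the charge on C1, all at the transition state. As for the position along the path, the transition state is early in both members.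

Next, C4 itself: the charge on C4 at the transition state of the ethyl member, 0.07 e, is more positive than that at the transition state of the hydrogen member, -0.09 e. Over at C7, the carbon at the other end of the forming ring, the calculation has -0.25 e on C7 at the transition state of the hydrogen member and -0.27 e on C7 at the transition state of the ethyl member.

And the end of the step? The reaction energy in electronic energy between the separate, relaxed molecules of the two sides at ωB97M-V/def2-TZVP//B3LYP-D3(BJ)/def2-SVP in the gas phase for the ethyl member, -79.9 kcal/mol, is lower than that for the hydrogen member, -76.9 kcal/mol.

One last look at the barriers: the barrier in electronic energy above the separated molecules at B3LYP-D3(BJ)/def2-SVP in the gas phase for the ethyl member, 0.7 kcal/mol, is lower than that for the hydrogen member, 3.2 kcal/mol.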